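Bonds to make and break in `C[C@@H](N)[N@@H+:8]([O-:2])[C:6](C)(C)C>>CC(N)[NH:8][O:2][C:6](C)(C)C`: C6-O2 forms, C6-N8 breaks. A carbon-oxygen bond forms and a carbon-nitrogen bond breaks: this pattern the step shares with the other members of its class, steps that start from one molecule, all from a public data set, all recomputed at one level. Of a structure only the changing bonds, and which of them have an atom in common, decide on membership; 10 non-hydrogen atoms is the largest member's size.

Notes on the drawing. The reactant is overall neutral but carries two formal charges, both on reacting atoms: N8 is positive, O2 is negative, and a single bond joins them. O2 has N8 as its only neighbour. N8 has four bonds: to O2, to C6, to one hydrogen, and to a carbon bearing a methyl group and an amino group. C6 is the central carbon of a tert-butyl group, with three methyl groups on it and its fourth bond going to N8. The reactant is drawn with stereo marks on N8 and on the neighbouring carbon with the amino group; the product is drawn with none. What is new in the product: the tert-butyl group stands on O2 through the C6-O2 bond, O2 now has two neighbours, and N8 has three bonds. Neither N8 nor O2 bears a formal charge in the product, an uncharged isomer of the reactant.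

One level throughout, B3LYP-D3(BJ)/def2-SVP, gas phase, geometries and harmonic frequencies included; in this class one molecule passes through the saddle point; each barrier is taken from the minimum at the reactant end of the path. To the electronic barrier is added the change in zero-point energy, the energy that a molecule's vibrations keep even at absolute zero. The electronic barrier of this step, 56.4 kcal/mol, becomes 53.5 kcal/mol with zero-point energy: the correction amounts to -2.9 kcal/mol. 137 steps counted for the class: a median correction of -2.1 kcal/mol, four in five between -2.7 kcal/mol and -0.9 kcal/mol; this step's correction lies under that range. With 2.1 kcal/mol taken off, the electronic barrier met the barrier with zero-point energy within 1.2 kcal/mol in at least four of five counted steps; the same serves for a further step of the class. For this step the median correction gives 54.3 kcal/mol, the computed barrier 53.5 kcal/mol: a gap of 0.8 kcal/mol, inside the margin; the margin is the longer of that range's two sides from the median, so a step beyond the end nearer the median can still lie inside it.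

How often such an estimate holds was counted on some computed cases of the class; for further cases it may hold less often.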